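`COC(=O)[c:7]1[n:3][n:8][n:4](-c2c(F)c(F)c(F)c(F)c2F)[n:6]1`

Which bonds go in this step, and what stands on each side of it?

Start with the groups at the reacting atoms. The methyl ester group sits on C7, the one carbon of the ring, and a phenyl ring bearing five fluorines sits on N4. The step as drawn is `COC(=O)[c:7]1[n:3][n:8][n:4](-c2c(F)c(F)c(F)c(F)c2F)[n:6]1>>COC(=O)[C:7]#[N+:6][N-:4]c1c(F)c(F)c(F)c(F)c1F.[N:3]#[N:8]`. The step drawn here, read from left to right, is a loss of dinitrogen from a 2-substituted tetrazole to a nitrile imine.

The left side holds a single molecule, `COC(=O)[c:7]1[n:3][n:8][n:4](-c2c(F)c(F)c(F)c(F)c2F)[n:6]1`. Its tetrazole is a five-membered ring of one carbon and four nitrogens, and the drawing puts no formal charge on any of them. Going round from C7, the ring atoms run N3, N8, N4, N6 and back to C7.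

The right side holds two molecules. One is dinitrogen, `[N:3]#[N:8]`, built from N3 and N8 alone. The other is the nitrile imine, `COC(=O)[C:7]#[N+:6][N-:4]c1c(F)c(F)c(F)c(F)c1F`, an open chain that runs from C7 through N6 to N4. Its formal charges are plus on N6 and minus on N4, and the molecule as a whole is neutral. The methyl ester group now stands on a carbon with no neighbour in a ring, and the fluorinated phenyl ring stands on the negatively charged nitrogen.

Two bonds break: C7-N3 and N4-N8. Those two cuts open the five-membered ring and release N3 and N8 as one unit. No pair of atoms that were apart on the left is joined on the right. C7-N6 is drawn as a triple bond on the product side, and N8-N3 is drawn as a triple bond too.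

The geometries come from B3LYP-D3(BJ)/def2-SVP and stay the same at both levels; each reaction energy is taken between the separate, relaxed molecules of the two sides; all energies are electronic energies in the gas phase. This step's reaction energy reads 10.3 kcal/mol at M06-2X/def2-TZVP and 15.7 kcal/mol at ωB97M-V/def2-TZVP: a shift of +5.4 kcal/mol. Over 274 counted steps of this class, the same change of level shifts the reaction energy by +3.6 kcal/mol in the median, by +3.0 kcal/mol to +5.4 kcal/mol in eight of ten; among those counted, this step lies at the upper end of that span. As to a further step of the class, the estimate of the reaction energy at ωB97M-V/def2-TZVP is the value at M06-2X/def2-TZVP plus 3.6 kcal/mol, allowing 1.8 kcal/mol, as far as that span reaches from the median; the margin tells how well the one level can stand in for the other in this class, not how accurate either is. On this step: 10.3 kcal/mol plus 3.6 kcal/mol gives 13.9 kcal/mol; the calculation at ωB97M-V/def2-TZVP has 15.7 kcal/mol, 1.8 kcal/mol away, inside the margin.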